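`F[C:6]1=[CH:8][C@@H:2](c2ccccc2)[N:5]=[N:3][CH2:7]1>>F[C:6](/[CH:8]=[CH:2]/c1ccccc1)=[CH2:7].[N:5]#[N:3]`

`O=C[C:6]1=[CH:8][C@H:2](c2ccccc2)[N:5]=[N:3][CH2:7]1>>O=C[C:6](/[CH:8]=[CH:2]/c1ccccc1)=[CH2:7].[N:5]#[N:3]`

The two reactions shown share their class: either one, taken from left to right as drawn, is a retro-Diels-Alder loss of dinitrogen from a 3,6-dihydropyridazine to a diene.

Both reactions start from one six-membered ring, built from C2, N5, N3, C7, C6 and C8, with a phenyl group on C2, and both end in two separate molecules: dinitrogen and an open-chain diene whose carbon chain runs C7, C6, C8, C2. In the fluoro member and the formyl member alike, C2-N5 and C7-N3 break, and the ring is gone with them. N3-N5 rises to a triple bond. C6-C7 rises to a double bond, and so does C2-C8, while C8-C6 drops to a single bond.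

The one group that is changed stands on C6: a fluorine atom in the fluoro member, a formyl group in the formyl member. On the left-hand side, C6 is a ring carbon with a double bond to C8 and a single bond to C7. The group therefore sits on an atom whose bonds change, next to C7, which carries one of the two breaking bonds to nitrogen, and two bonds away from C2, which carries the other. On the right-hand side, the group stands on the same carbon, an inner carbon of the diene, between the methylene end C7 and C8.

Reaction energies are ranked with their signs, the more negative being the lower, and not ranked at 1.0 kcal/mol or less apart; a reaction energy is, for both members, the difference between the separate, relaxed molecules of the two sides, left-hand side subtracted from right-hand side; the level B3LYP-D3(BJ)/def2-SVP and electronic energy are common to the four reaction energies; the structures of reactants and products were optimised once, in the gas phase, and both media use them.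

The fluoro member's reaction energy in the gas phase amounts to -39.9 kcal/mol, the formyl member's to -36.0 kcal/mol, so that the fluoro member lies 3.9 kcal/mol lower.

The reaction energies in a conductor-like polarizable continuum model of toluene are -38.6 kcal/mol (the fluoro member) and -34.3 kcal/mol (the formyl member), so that the fluoro member lies 4.3 kcal/mol lower.

Subtracting the fluoro member's reaction energy from the formyl member's gives the energy of a formal exchange: the formyl member's reaction forwards, the fluoro member's backwards.

From the gas phase to the conductor-like model of toluene, +1.3 kcal/mol is the shift of the fluoro member's reaction energy and +1.7 kcal/mol that of the formyl member's; that takes the difference from +3.9 kcal/mol to +4.3 kcal/mol: a change of 0.4 kcal/mol.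

For 315 pairs from 253 reactions of the class, by size, reaction energies shift by 1.7 kcal/mol in the median and differences change by 0.2 kcal/mol; eight in ten differences change by no more than 0.4 kcal/mol; 240 pairs can be ranked in the gas phase, and in the conductor-like model of toluene the ranking is unchanged in 233, reversed in none and lost, as too close, in 7; that count includes this pair.

For one more pair from the class, take the difference in the conductor-like model of toluene to be its value in the gas phase: within 0.4 kcal/mol of that value eight times out of ten; in 233 of the 240 ranked pairs the lower member stays the same; for a single reaction energy the median shift is 1.7 kcal/mol, two times the difference's 0.2 kcal/mol or more; agreement between the two settings is counted; the accuracy of the continuum model is a separate matter.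

The rule, applied to this pair, misses by 0.4 kcal/mol, within the 0.4 kcal/mol allowed; the ranking is the same both times: the fluoro member lies lower in the gas phase and in the conductor-like model of toluene.

How often such an estimate holds was counted on some computed cases of the class; for further cases it may hold less often.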